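Note for later: the forecaster saw the structures, the bonds that change, the level, the medium and what was asked, and it saw no number of the calculation. The step as it stood in front of it: `C[N:1]1[CH:6]=[C:9](C2OCCO2)[C:4](=O)[C:8]1=[O:7]>>C/[N:1]=[CH:6]/[C:9](C1OCCO1)=[C:4]=O.[C-:8]#[O+:7]`. The step drawn here, read from left to right, is a loss of carbon monoxide from a pyrrole-2,3-dione to an imidoylketene.

Reading the drawing first. The ring has five atoms: N1, C6, C9, C4 and C8. N1 carries a methyl group, C6 a hydrogen, and C9 a second five-membered ring with two oxygens in it. C6 and C9 share the double bond of the main ring. C4 and C8 are neighbours, each with a carbonyl oxygen, and O7 is the one on C8. Two bonds break, N1-C8 and C8-C4, so C8 leaves with O7 as carbon monoxide. In the departing fragment, C8-O7 rises to a triple bond; in what remains, N1-C6 rises to a double bond, C9-C6 drops to a single bond and C4-C9 rises to a double bond. That makes C4 the central carbon of the ketene. The methyl group stays on N1, and the ring with the two oxygens stays on C9. The drawing says nothing about what all this costs or what the saddle point looks like.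

That is where the forecaster had to reason. The forecaster reasoned that trading a ring amide and a ketone for a ketene and free carbon monoxide would be costly. The forecaster inferred a figure for the barrier from that cost. The forecaster judged that a bond between adjacent carbonyl carbons like C8-C4 would be weak. It reasoned that the developing ketene at C4 would help that bond stretch. The forecaster thought that N1-C8 would resist cleavage because donation from the nitrogen lone pair into the carbonyl on C8 should strengthen it. The forecaster pictured a saddle point with C8-C4 strongly stretched and N1-C8 only moderately elongated. The forecaster concluded that the transition state would be late because the rearrangement to imine and ketene should be largely developed at the saddle.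

Now the calculation, starting with the height of the climb. The setting, unless another is named: electronic energy, ωB97M-V/def2-TZVP//B3LYP-D3(BJ)/def2-SVP, the gas phase, with a barrier measured from the minimum at the reactant end of the path. In the calculation, on the geometries optimised at B3LYP-D3(BJ)/def2-SVP, the saddle point's and those of the minima on both sides, the barrier in electronic energy above the minimum at the reactant end of the path in the gas phase comes to 44.6 kcal/mol at B3LYP-D3(BJ)/def2-SVP, 42.2 kcal/mol at B3LYP/6-31G(d), 42.6 kcal/mol at M06-2X/def2-TZVP, 47.3 kcal/mol at PBE0-D3(BJ)/def2-TZVP and 43.3 kcal/mol at ωB97M-V/def2-TZVP. The blind forecast of 43.0 kcal/mol for the barrier in electronic energy above the minimum at the reactant end of the path at ωB97M-V/def2-TZVP//B3LYP-D3(BJ)/def2-SVP in the gas phase proved 0.3 kcal/mol too low, which counts as a hit.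

For the far end of the step, the calculation has a reaction energy of 26.0 kcal/mol in electronic energy between the minima at the two ends of the path at ωB97M-V/def2-TZVP//B3LYP-D3(BJ)/def2-SVP in the gas phase.

Continuum media come next, four settings in all. Computed that way, going from the gas phase to a conductor-like polarizable continuum model of toluene at B3LYP-D3(BJ)/def2-SVP, in electronic energy, raises the barrier, counted from the reactant at its lowest located minimum, by 2.5 kcal/mol. Likewise, going from the gas phase to the SMD (solvation model based on density) continuum model of toluene at B3LYP-D3(BJ)/def2-SVP, in electronic energy, raises the barrier, counted from the reactant at its lowest located minimum, by 3.9 kcal/mol. In the same way, going from the gas phase to a conductor-like polarizable continuum model of acetonitrile at B3LYP-D3(BJ)/def2-SVP, in electronic energy, raises the barrier, counted from the reactant at its lowest located minimum, by 4.8 kcal/mol. And going from the gas phase to the SMD (solvation model based on density) continuum model of acetonitrile at B3LYP-D3(BJ)/def2-SVP, in electronic energy, raises the barrier, counted from the reactant at its lowest located minimum, by 6.2 kcal/mol.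

Back to the gas-phase geometry and the two breaking bonds, one at a time. The optimised reactant has N1-C8 measuring 1.39 Å at the reactant end of the path, and the saddle point has N1-C8 measuring 2.09 Å at the transition state. The forecast of 1.72 Å for N1-C8 proved 0.37 Å too short.

On the other bond, the optimised ring has C8-C4 measuring 1.57 Å at the reactant end of the path, and the saddle point has C8-C4 measuring 2.20 Å at the transition state. The forecast of 2.20 Å for C8-C4 proved exactly right, which counts as a hit.

Lengths done, the electronic side is next. By bond order is meant the Wiberg bond order in the IAO basis, by charge the IAO charge, at B3LYP-D3(BJ)/def2-SVP. The bond order of N1-C8 at the transition state, 0.32, and that of C8-C4, 0.29, are about the same. The bonds of the products show up at the saddle point too, with an N1-C6 bond order of 1.73 at the transition state, a C8-O7 bond order of 2.33 and a C4-C9 bond order of 1.45. Beside these stands a C9-C6 bond order of 1.17.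

Charges only mean something in pairs, so each atom gets both ends. The departing carbon has 0.38 e on C8 at the reactant end of the path, and then 0.20 e on C8 at the transition state. Its ring neighbour carries 0.31 e on C4 at the reactant end of the path, and then 0.43 e on C4 at the transition state. The nitrogen shows -0.16 e on N1 at the reactant end of the path, and then -0.22 e on N1 at the transition state.

What remains is the shape of the path and the place of the saddle point on it. Along the path the bonds change in one stage. How far have the breaking bonds come by the saddle point? N1-C8 stands at 73% of its change in bond order at the transition state. C8-C4 stands at 67% of its change in bond order. The two breaking bonds have made 70% of their change in bond order on average. The blind forecast that the transition state would be late holds: the saddle point is late.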